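The question is how high the barrier stands on each of the two ways in which the azide `N#CCN=[N+]=[N-]` can add across the alkyne `CC#Cc1cccc(OC)c1`, and which way the calculation favours.

Begin with the groups on the reacting atoms. In the labelled azide, `N#CC[N:6]=[N+:2]=[N-:7]`, the cyanomethyl group sits on N6, N2 is the central nitrogen, and N7 is a bare terminal nitrogen. In the labelled alkyne, `COc1cccc([C:4]#[C:8]C)c1`, the methoxyphenyl ring sits on C4 and the methyl group sits on C8. Each end of the azide must bond to one carbon of the alkyne, and the three nitrogens and two carbons then make up a ring of five atoms.

That leaves two pairings. Path 1, `N#CC[N:6]=[N+:2]=[N-:7].COc1cccc([C:4]#[C:8]C)c1>>COc1cccc(-[c:4]2[n:7][n:2][n:6](CC#N)[c:8]2C)c1`, forms N6-C8 and N7-C4. Its product, `COc1cccc(-[c:4]2[n:7][n:2][n:6](CC#N)[c:8]2C)c1`, has the methyl group beside the cyanomethyl group, and the methoxyphenyl ring stands next to the bare N7. Path 2, `N#CC[N:6]=[N+:2]=[N-:7].COc1cccc([C:4]#[C:8]C)c1>>COc1cccc(-[c:4]2[n:6](CC#N)[n:2][n:7][c:8]2C)c1`, forms N6-C4 and N7-C8. Its product, `COc1cccc(-[c:4]2[c:8](C)[n:7][n:2][n:6]2CC#N)c1`, has the methoxyphenyl ring beside the cyanomethyl group, and the methyl group stands next to the bare N7.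

From these structures the forecaster reasoned that the cyano group would lower both frontier orbitals of the azide. It reasoned that the filled orbital of the alkyne and the empty orbital of the azide would then carry the greater weight. The forecaster argued that conjugation with the ring would push the large coefficient of that filled orbital toward C8. The forecaster mistakenly assumed that the empty azide orbital would be largest on N6, whereas in an azide it is larger on the terminal nitrogen, here N7. On that mistaken premise, pairing N6 with C8 should be the electronically preferred alignment. The ring on C4 should then be able to take up charge beside N7. The forecaster pictured N6 approaching the ring-bearing C4 on path 2, with the ring forced out of conjugation. On path 1 the ring should stay coplanar beside the bare N7. The forecaster expected that path 1 would have the lower barrier. It reasoned that electronic and spatial effects would partly cancel, which would keep the gap limited.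

For the energies, the level is ωB97M-V/def2-TZVP//B3LYP-D3(BJ)/def2-SVP in the gas phase, the energies are given in electronic energy and a barrier is counted from the separated molecules, unless something else is named. On the order of the two barriers, the blind forecast that path 1 would have the lower barrier does not hold: the barrier in electronic energy above the separated molecules at ωB97M-V/def2-TZVP//B3LYP-D3(BJ)/def2-SVP in the gas phase on path 2, 17.2 kcal/mol, is lower than that on path 1, 20.3 kcal/mol. The blind forecast of 1.5 kcal/mol for the gap by which path 1 would lie below the other, both barriers taken in electronic energy above the separated molecules at ωB97M-V/def2-TZVP//B3LYP-D3(BJ)/def2-SVP in the gas phase, came out 4.6 kcal/mol too large. Between the two saddle points, the barrier in electronic energy above the separated molecules at ωB97M-V/def2-TZVP//B3LYP-D3(BJ)/def2-SVP in the gas phase of path 2 lies 3.1 kcal/mol below that of path 1, and path 2 is favoured over path 1, of the paths computed.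

What sets the two transition states apart? The place to look is the pair of forming bonds on each path. For the progress of these bonds, bond orders are Wiberg bond orders in the IAO basis, at B3LYP-D3(BJ)/def2-SVP. Each saddle point holds N6, N2, N7, C4 and C8 in a ring of five atoms, and the transition state is early in both paths.

Take path 1, where N6 meets C8 and N7 meets C4. Here N6-C8 at the transition state of path 1, 2.24 Å, and N7-C4, 2.21 Å, are about the same. Measured by bond order, N6-C8 stands at 20% of its change in bond order at the transition state of path 1, and N7-C4 stands at 21% of its change in bond order. N7-C4 and N6-C8 are about equally far along at the transition state of path 1.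

Path 2 pairs the atoms the other way round, with N6 on C4 and N7 on C8. Here N6-C4 at the transition state of path 2, 2.27 Å, is longer than N7-C8, 2.13 Å. By the same measure, N6-C4 stands at 18% of its change in bond order at the transition state of path 2, and N7-C8 stands at 24% of its change in bond order.

The two products hold the same ring of five atoms and differ in the places of their groups. For these two products, the reaction energy in electronic energy between the separate, relaxed molecules of the two sides at ωB97M-V/def2-TZVP//B3LYP-D3(BJ)/def2-SVP in the gas phase on path 1, -73.8 kcal/mol, and that on path 2, -74.4 kcal/mol, are about the same.

One more pair of barriers comes from the method that supplied the geometries, and the barrier in electronic energy above the separated molecules at B3LYP-D3(BJ)/def2-SVP in the gas phase on path 1, 14.8 kcal/mol, is higher than that on path 2, 10.8 kcal/mol.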